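I start with `O=C(C(F)(F)F)[C:4]#[C:2][CH2:3][O:5][CH:6]=[CH2:9]` and look at what sits where. C4 is one end of a triple bond and carries the trifluoromethyl ketone. C2 is the other end, joined to the methylene C3. C3 hangs on the ether oxygen O5. O5 is bonded to C6, and C6 is doubly bonded to the terminal methylene C9. I count along the chain: C4, C2, C3, O5, C6, C9. At the transition state the reacting atoms form a ring of six.

Now the bonds. C9-C4 forms. O5-C3 breaks. C6-O5 rises to a double bond, which gives an aldehyde. C3-C2 rises to a double bond. C9-C6 drops to a single bond. C4-C2 drops from a triple to a double bond. I arrive at `O=C(C(F)(F)F)[C:4]([CH2:9][CH:6]=[O:5])=[C:2]=[CH2:3]`, an allene that keeps the ketone on C4 and carries the new aldehyde arm there too.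

How high is the climb? The forecaster mistakenly reasoned that the ketone makes C4 the electron-poor end of the triple bond, when that end is really the far carbon, C2. It reasoned that C9 is the electron-rich end of the vinyl ether. On that mistaken view of C4, this pairing should ease the bond-forming end, and the forecaster pictured negative character at C4 spreading onto the ketone oxygen. The barrier was expected to lie somewhat below that of an unactivated parent rearrangement.

And the energy released? The forecaster argued that trading the carbon-carbon double bond and the carbon-oxygen single bond for a carbonyl and a carbon-carbon single bond should pay. It thought the allene would cost something against a simple alkene. The net was expected to be moderately downhill.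

I need a convention before any number: energies are given in electronic energy at ωB97M-V/def2-TZVP//B3LYP-D3(BJ)/def2-SVP in the gas phase, unless something else is named, and a barrier is counted from the reactant at its lowest located minimum. For this saddle point the calculation finds a barrier of 26.6 kcal/mol in electronic energy above the reactant at its lowest located minimum at ωB97M-V/def2-TZVP//B3LYP-D3(BJ)/def2-SVP in the gas phase. On the height of the climb, the blind forecast of 27.0 kcal/mol for the barrier in electronic energy above the reactant at its lowest located minimum at ωB97M-V/def2-TZVP//B3LYP-D3(BJ)/def2-SVP in the gas phase lies 0.4 kcal/mol over the calculated value and counts as a hit. The blind forecast of -14.0 kcal/mol for the reaction energy in electronic energy between the separate, relaxed molecules of the two sides at ωB97M-V/def2-TZVP//B3LYP-D3(BJ)/def2-SVP in the gas phase lies 13.1 kcal/mol over the calculated value.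

One saddle point, several figures. I fix the geometries and change the level: keeping the structures of the saddle point and of the minima on both sides as B3LYP-D3(BJ)/def2-SVP gave them, the barrier in electronic energy above the reactant at its lowest located minimum in the gas phase is 22.7 kcal/mol at B3LYP-D3(BJ)/def2-SVP, 23.3 kcal/mol at B3LYP/6-31G(d), 25.5 kcal/mol at M06-2X/6-31G(d), 21.9 kcal/mol at PBE0-D3(BJ)/def2-TZVP and 26.6 kcal/mol at ωB97M-V/def2-TZVP. I take the shifts one at a time. Going from B3LYP-D3(BJ)/def2-SVP to B3LYP/6-31G(d)//B3LYP-D3(BJ)/def2-SVP, in electronic energy in the gas phase, moves the barrier, counted from the reactant at its lowest located minimum, by 0.6 kcal/mol, which counts as about the same. Next, going from B3LYP-D3(BJ)/def2-SVP to M06-2X/6-31G(d)//B3LYP-D3(BJ)/def2-SVP, in electronic energy in the gas phase, raises the barrier, counted from the reactant at its lowest located minimum, by 2.9 kcal/mol. Then going from B3LYP-D3(BJ)/def2-SVP to PBE0-D3(BJ)/def2-TZVP//B3LYP-D3(BJ)/def2-SVP, in electronic energy in the gas phase, moves the barrier, counted from the reactant at its lowest located minimum, by 0.8 kcal/mol, which counts as about the same.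

The medium comes at the end. For toluene, going from the gas phase to a conductor-like polarizable continuum model of toluene at B3LYP-D3(BJ)/def2-SVP, in electronic energy, moves the barrier, counted from the reactant at its lowest located minimum, by 0.4 kcal/mol, which counts as about the same, and going from the gas phase to the SMD (solvation model based on density) continuum model of toluene at B3LYP-D3(BJ)/def2-SVP, in electronic energy, moves the barrier, counted from the reactant at its lowest located minimum, by 0.6 kcal/mol, which counts as about the same. For acetonitrile, going from the gas phase to a conductor-like polarizable continuum model of acetonitrile at B3LYP-D3(BJ)/def2-SVP, in electronic energy, moves the barrier, counted from the reactant at its lowest located minimum, by 0.8 kcal/mol, which counts as about the same. Going from the gas phase to the SMD (solvation model based on density) continuum model of acetonitrile at B3LYP-D3(BJ)/def2-SVP, in electronic energy, lowers the barrier, counted from the reactant at its lowest located minimum, by 1.2 kcal/mol.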